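`O=c1o[cH:3][cH:5][cH:2][c:8]1C(F)(F)F.FC(F)(F)[C:1]#[CH:7]>>O=C1O[C@@H:3]2[CH:5]=[CH:2][C@@:8]1(C(F)(F)F)[C:1](C(F)(F)F)=[CH:7]2`

`O=c1o[cH:3][cH:5][cH:2][c:8]1C(F)(F)F.c1csc([C:1]#[CH:7])c1>>O=C1O[C@H:3]2[CH:5]=[CH:2][C@:8]1(C(F)(F)F)[C:1](c1cccs1)=[CH:7]2`

Read from left to right, both reactions drawn here are of one class: each is a Diels-Alder reaction of a 2-pyrone with an alkyne.

The diene stays the same in both reactions: the trifluoromethyl member and the 2-thienyl member start from one pyrone, `O=c1o[cH:3][cH:5][cH:2][c:8]1C(F)(F)F`. Its ring has six atoms: one oxygen and five carbons, one of them a carbonyl carbon. C3 is bonded to the ring oxygen and carries a hydrogen, C5 and C2 are the next carbons along the ring, and C8 stands beside the carbonyl carbon. C8 carries a trifluoromethyl group in both members, and that group is part of the shared diene.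

The partner is `[CH:7]#[C:1]C(F)(F)F` in the trifluoromethyl member and `[CH:7]#[C:1]c1cccs1` in the 2-thienyl member. In each, C1 and C7 are the two carbons of the triple bond, and C7 carries a hydrogen.

The bond changes are the same in both. Two bonds form, C8-C1 and C3-C7, and no bond breaks. C1-C7 drops to a double bond, C2-C5 rises to a double bond, and C8-C2 and C5-C3 drop to single bonds.

The one group that is changed sits on C1, directly on an atom that gains a bond: a trifluoromethyl group in one member, a 2-thienyl group in the other.

The products are `O=C1O[C@@H:3]2[CH:5]=[CH:2][C@@:8]1(C(F)(F)F)[C:1](C(F)(F)F)=[CH:7]2` and `O=C1O[C@H:3]2[CH:5]=[CH:2][C@:8]1(C(F)(F)F)[C:1](c1cccs1)=[CH:7]2`. In each, C3 and C8 are bridgeheads joined by three bridges of two atoms: the ester oxygen and carbonyl carbon, C5 and C2, and C7 and C1.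

Either member's barrier starts from the separated molecules; every barrier below is an electronic energy at B3LYP-D3(BJ)/def2-SVP; the geometries come from the gas phase for both media; which barrier is the lower is said only for gaps over 1.0 kcal/mol.

In the gas phase one finds a barrier of 19.2 kcal/mol for the trifluoromethyl member and of 14.1 kcal/mol for the 2-thienyl member; between the two lies a gap of 5.1 kcal/mol, the 2-thienyl member being the lower.

The trifluoromethyl member's barrier stands at 19.2 kcal/mol and the 2-thienyl member's at 14.2 kcal/mol in a conductor-like polarizable continuum model of toluene; the gap is 5.0 kcal/mol, and the lower barrier is the 2-thienyl member's.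

Between the gas phase and the conductor-like model of toluene the two barriers move by 0.0 kcal/mol (the trifluoromethyl member) and +0.1 kcal/mol (the 2-thienyl member); with its sign, as the 2-thienyl member's barrier less the trifluoromethyl member's, the gap reads -5.1 kcal/mol and then -5.0 kcal/mol: a move of 0.1 kcal/mol.

Over 533 counted pairs, made of 315 reactions of this class, a barrier's move has a median size of 0.7 kcal/mol, a gap's move one of 0.2 kcal/mol, and eight of ten gaps move by no more than 0.5 kcal/mol; of the 344 pairs whose gap is called in the gas phase, the order in the conductor-like model of toluene is the same in 320, the reverse in none and too close to call in 24; the count takes in this pair too.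

Turning to a further pair of the class, the gap in the gas phase stands for the gap in the conductor-like model of toluene, give or take 0.5 kcal/mol in eight cases of ten; against a gap's 0.2 kcal/mol, a barrier's own median move is 0.7 kcal/mol: twice as much or more; what is counted is what the change of medium does to a pair's gap, not the error of the continuum model.

For this pair the gap's move is 0.1 kcal/mol: within the 0.5 kcal/mol that covers eight cases of ten; the order of the two holds, with the 2-thienyl member the lower in the gas phase as in the conductor-like model of toluene.

How often such an estimate holds was counted on some computed cases of the class; for further cases it may hold less often.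

Outside that comparison, on the same geometries, the more reliable ωB97M-V/def2-TZVP gives gas-phase barriers of 24.4 kcal/mol for the trifluoromethyl member and 24.0 kcal/mol for the 2-thienyl member. By those values the two barriers are too close to rank. In toluene, by the same solvent shifts as above, they become 24.4 kcal/mol for the trifluoromethyl member and 24.1 kcal/mol for the 2-thienyl member, so there the two barriers are too close to rank.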